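In `O=[S@:8]1[CH2:3][C:4](c2ccccc2F)=[CH:6][CH2:9][O:5]1>>O=[S:8]=[O:5].Fc1ccccc1[C:4](=[CH2:3])[CH:6]=[CH2:9]`, which bonds change, and how high is the barrier of this step? C3-S8 and C9-O5 have to be broken, and the drawn structures show no new bond between atoms that were apart. Every other change is one of bond order between atoms that stay linked: C3-C4 rises to a double bond, C6-C9 rises to a double bond, O5-S8 rises to a double bond, and C4-C6 drops to a single bond. The step drawn here, read from left to right, is a retro-hetero-Diels-Alder loss of sulfur dioxide from a sultine to a diene.

The reactant, `O=[S@:8]1[CH2:3][C:4](c2ccccc2F)=[CH:6][CH2:9][O:5]1`, is a ring of six atoms, running S8, C3, C4, C6, C9, O5 and back to S8. S8 is a stereocentre, drawn with one configuration, and it bears a further oxygen atom outside the ring by a double bond. C3 is a methylene carbon between S8 and C4, and C9 is a methylene carbon between C6 and O5. C4 carries the aryl group, a phenyl ring with a fluorine on the carbon next to the point of attachment, and C6 carries one hydrogen. C3 and C9 keep two hydrogens each, and no hydrogen moves between atoms.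

The sulfur leaves as `O=[S:8]=[O:5]`, with O5 now its second oxygen. What is new in `[CH2:9]=[CH:6][C:4](=[CH2:3])c1ccccc1F` is an open diene with methylene ends at C3 and C9, each joined by a double bond, and the aryl group stays on C4.

Both barriers are electronic energies in the gas phase, counted from the reactant at its lowest located minimum, on geometries from B3LYP-D3(BJ)/def2-SVP. The transition state computed for this step is the exo one; the endo one lies lower in energy. Between B3LYP/def2-SVP and B3LYP-D3(BJ)/def2-SVP this step's barrier moves by -0.4 kcal/mol: from 22.2 kcal/mol to 21.8 kcal/mol. The 105 steps of its class computed alike show -0.6 kcal/mol in the median for that change, eight of ten between -2.0 kcal/mol and +0.1 kcal/mol: this step lies inside that span. Add the class's median to a barrier at B3LYP/def2-SVP: in eight of ten or more of these steps the sum lay within 1.4 kcal/mol of the barrier at B3LYP-D3(BJ)/def2-SVP; on a next step of the class allow for as much. For this step the sum is 21.6 kcal/mol and the barrier at B3LYP-D3(BJ)/def2-SVP 21.8 kcal/mol: 0.2 kcal/mol apart, within the allowance; without the median added the miss is 0.4 kcal/mol; this step is itself among the 105 steps counted.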